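The first partner, `Br[C:1]#[N+:9][O-:6]`, is a chain of three reacting atoms: C1 carries a bromine and is drawn with a triple bond to N9, N9 bears the formal positive charge, and O6 at the far end bears the formal negative charge. The second partner, `O=C[C:7](Cl)=[CH2:4]`, holds the double bond C4-C7. C4 is an unsubstituted methylene end, while C7 carries both a chlorine and the aldehyde group.

The product is `O=C[C@@:7]1(Cl)[O:6][N:9]=[C:1](Br)[CH2:4]1`. Reading it against the two partners shows which atoms have become neighbours. C1-C4 forms and O6-C7 forms, so a ring closes, made of C1, C4, C7, O6 and N9. In the drawn structures C1-N9 drops to a double bond and C4-C7 drops to a single bond. C7 ends as a stereocentre that bears chlorine, the aldehyde group, the ring oxygen and the ring methylene.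

Three things are open. Where do the atoms of the two new bonds stand at the beginning of the stretch in which the bonds change, and what is the energy there? How high is the barrier, and where on the path does it come? Do the two new bonds close at the same pace?

Two conventions come first. For the energies, the level is B3LYP-D3(BJ)/def2-SVP in the gas phase and the energies are given in electronic energy, unless something else is named; a barrier is counted from the complex of the two partners. For the bonds, by bond order is meant the Wiberg bond order in the IAO basis, by charge the IAO charge.

The place to look at the reactant end is the pair of gaps between the ends of the three-atom chain and the two alkene carbons. In the calculation, at 2% of the stretch of the path in which the bonds change the electronic energy at B3LYP-D3(BJ)/def2-SVP in the gas phase is 5.1 kcal/mol above the complex of the two partners, with C1-C4 at 2.52 Å (bond order 0.08), O6-C7 at 2.73 Å (0.04).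

The next question is the height of the climb. The path's own top amounts to an 8.4 kcal/mol barrier in electronic energy above the complex of the two partners at B3LYP-D3(BJ)/def2-SVP in the gas phase. On the same geometries, the second treatment gives a 12.8 kcal/mol barrier in electronic energy above the complex of the two partners at ωB97M-V/def2-TZVP//B3LYP-D3(BJ)/def2-SVP in the gas phase.

Where on the path does this top lie? According to the computed path, the transition state comes at 23% of the stretch of the path in which the bonds change. By another measure, judged by how far the bond changes have come, the transition state is early.

Now the two gaps can be compared with each other. One joins the bromine-bearing carbon to the methylene end, the other joins the oxygen to the carbon that holds chlorine and the aldehyde group. Do they close at the same pace? As for the sequence, along the path O6-C7 lags behind C1-C4. The midpoints of the two changes locate this on the path: C1-C4 reaches half of its change at 34% of the stretch of the path in which the bonds change, and O6-C7 reaches half of its change at 66% of that stretch.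

What remains is the product end, where the ring atoms are those of the drawn product and the two new contacts are the thing to read. There, at 97% of the stretch of the path in which the bonds change the electronic energy at B3LYP-D3(BJ)/def2-SVP in the gas phase is 37.4 kcal/mol below the complex of the two partners, with C1-C4 at 1.52 Å (bond order 0.99), O6-C7 at 1.56 Å (0.86).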